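Question: for the step `Clc1cccc(/[CH:5]=[CH:2]/[CH2:8][N:6]=[N+:4]=[N-:1])c1>>Clc1cccc([C@H:5]([N:1]=[N+:4]=[N-:6])[CH:2]=[CH2:8])c1`, what has to happen to the bonds, and what barrier does the calculation give for it?

N1-C5 has to be made and N6-C8 has to be broken. As drawn, from left to right, this step is a [3,3]-sigmatropic shift of an allylic azide (Winstein rearrangement).

The reactant is an open chain attached to a benzene ring. The ring carries a chlorine atom at a meta position, counted from the ring carbon that bears C5. C5 and C2 each hold one hydrogen and are joined by a double bond, drawn trans, with the benzene ring on C5 and C8 on C2. C8 is a methylene carbon, and it bears the azide group through N6. That group is an unbranched run of three nitrogens: N6 on carbon, N4 in the middle with the formal positive charge, and N1 at the free end with the formal negative charge. Both links in the run are drawn as double bonds. The reacting atoms make up a chain of six: N1, N4, N6, C8, C2, C5. N1 bonds to C5, the alkene carbon that bears the benzene ring, while C8 gives up its nitrogen at the other end of the three-carbon unit. C2-C5 drops to a single bond, and C8-C2 rises to a double bond.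

In the product, the new N1-C5 bond makes C5 a stereocentre, drawn as one configuration, bearing the benzene ring, a hydrogen, the azide group and a vinyl group whose methylene end is C8. The azide run is again drawn with two double bonds, now with N1 on carbon and the formal negative charge on N6 at the free end.

Counted from the reactant at its lowest located minimum: electronic energies, gas phase, geometries from B3LYP-D3(BJ)/def2-SVP throughout. From B3LYP-D3(BJ)/def2-SVP to B3LYP-D3(BJ)/def2-TZVP this step's barrier goes from 25.5 kcal/mol to 23.1 kcal/mol: by -2.4 kcal/mol. In its class, 54 steps computed alike, the same change comes to -2.3 kcal/mol in the median and to between -2.6 kcal/mol and -1.6 kcal/mol in eight of ten: this step lies inside that span. For a next step of this class computed alike: add the class's median to the barrier at B3LYP-D3(BJ)/def2-SVP and allow for 0.7 kcal/mol: in eight of ten or more of these steps the sum lay that near the barrier at B3LYP-D3(BJ)/def2-TZVP. This step's own sum, 23.2 kcal/mol, misses its barrier at B3LYP-D3(BJ)/def2-TZVP by 0.1 kcal/mol: within the allowance; taken as it is, the barrier at B3LYP-D3(BJ)/def2-SVP misses that at B3LYP-D3(BJ)/def2-TZVP by 2.4 kcal/mol; this step is one of the 54 steps counted.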